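The methylthio member: `CC(C)[C:5]#[N+:7][O-:2].CS/[CH:8]=[CH:6]/C>>CS[C@@H:8]1[O:2][N:7]=[C:5](C(C)C)[C@H:6]1C`. The formyl member: `CC(C)[C:5]#[N+:7][O-:2].C/[CH:6]=[CH:8]/C=O>>CC(C)[C:5]1=[N:7][O:2][C@@H:8](C=O)[C@@H:6]1C`. Taken from left to right as drawn, the one reaction is a 1,3-dipolar cycloaddition of a nitrile oxide to an alkene and so is the other.

Same in both: the left-hand side pairs the nitrile oxide `CC(C)[C:5]#[N+:7][O-:2]` with an alkene. In the nitrile oxide, C5 carries an isopropyl group and is triply bonded to N7, and N7 is bonded to O2, with a formal plus charge on N7 and a formal minus charge on O2. The alkene has its double bond between C6 and C8, and C6 carries a methyl group. The right-hand side is one molecule, with a ring of five atoms: C5, C6, C8, O2 and N7. Two bonds form, C5-C6 and O2-C8. No pair of atoms loses its bond outright: C6-C8 drops to a single bond, and C5-N7 is drawn double on the right-hand side, triple on the left. The formal charges on N7 and O2 are gone as drawn. The one changed group is the substituent on C8: in the methylthio member a methylthio group, attached through sulfur, and in the formyl member a formyl group, attached through its carbon. On the left-hand side it sits directly on C8, one end of the double bond and next to C6. On the right-hand side it sits on C8 as well, now a ring atom bonded to O2, so on both sides the group stands on an atom whose bonds change.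

Structures are not part of the comparison: reactants and products are those optimised at B3LYP-D3(BJ)/def2-SVP for both levels; one definition serves both members: right-hand side less left-hand side, taken between the separate, relaxed molecules of the two sides; which member has the lower, that is the more negative, reaction energy is said only for differences above 1.0 kcal/mol; what is compared throughout is the electronic reaction energy in the gas phase.

At B3LYP-D3(BJ)/def2-SVP, -43.7 kcal/mol is computed as the reaction energy of the methylthio member, -37.1 kcal/mol as that of the formyl member; the methylthio member's reaction energy is the lower of the two, by 6.6 kcal/mol.

For the reaction energy at ωB97M-V/def2-TZVP the calculation returns -50.0 kcal/mol for the methylthio member and -44.2 kcal/mol for the formyl member; the difference comes to 5.8 kcal/mol, and the lower value belongs to the methylthio member.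

The formyl member's reaction energy less the methylthio member's equals the energy of an exchange on paper, in which the formyl member's reaction runs forwards and the methylthio member's backwards.

As the level changes, the methylthio member's reaction energy shifts by -6.3 kcal/mol, the formyl member's by -7.1 kcal/mol; the difference between the two changes by 0.8 kcal/mol, from +6.6 kcal/mol to +5.8 kcal/mol.

The count for this class covers 865 pairs built from 961 reactions: a pair's difference changes by a median of 0.5 kcal/mol, against 7.1 kcal/mol for a reaction energy alone, both as sizes; in eight pairs out of ten the change is 1.1 kcal/mol or less; 624 pairs can be ranked at B3LYP-D3(BJ)/def2-SVP, and at ωB97M-V/def2-TZVP the ranking is unchanged in 542, reversed in none and lost, as too close, in 82; this pair is part of that count.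

In the case of one more pair from this class, take the difference at ωB97M-V/def2-TZVP to be its value at B3LYP-D3(BJ)/def2-SVP: within 1.1 kcal/mol of that value eight times out of ten; the ranking is kept in 542 of 624 ranked pairs; the 0.5 kcal/mol of a difference compares with 7.1 kcal/mol for a reaction energy on its own: at least double; the counts compare one setting with the other and give no verdict on either level.

Carried over unchanged, this pair's difference would be off by 0.8 kcal/mol, within the 1.1 kcal/mol allowed; at B3LYP-D3(BJ)/def2-SVP as at ωB97M-V/def2-TZVP, the lower reaction energy belongs to the methylthio member.

How often such an estimate holds was counted on some computed cases of the class; for further cases it may hold less often.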